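Before any energy is trusted, what can simply be read from the drawings? In `COC(=O)[N:3]=[N+:8]=[N-:4]`, N3 carries the methoxycarbonyl group directly, N8 stands in the middle of the nitrogen chain, and N4 is the free end. In `COC(=O)OC[C:5]#[CH:2]`, C2 is the bare alkyne end with its hydrogen, and C5 carries a methylene group. The carbonate sits behind that methylene, attached through oxygen. Each reacting molecule therefore has one end with a substituent and one end without.

What has to be settled next is how these ends can pair. There are two ways. On the path named substituted carbon at terminal nitrogen, shown as `COC(=O)[N:3]=[N+:8]=[N-:4].COC(=O)OC[C:5]#[CH:2]>>COC(=O)OC[c:5]1[n:4][n:8][n:3](C(=O)OC)[cH:2]1`, the new bonds are N3-C2 and N4-C5. On the path named substituted carbon at substituted nitrogen, shown as `COC(=O)[N:3]=[N+:8]=[N-:4].COC(=O)OC[C:5]#[CH:2]>>COC(=O)OC[c:5]1[n:3](C(=O)OC)[n:8][n:4][cH:2]1`, the new bonds are N3-C5 and N4-C2. Each pairing closes a ring of five atoms, three nitrogens and two carbons. The two products are `COC(=O)OCc1cn(C(=O)OC)nn1` and `COC(=O)OCc1cnnn1C(=O)OC`. In the second of these, the ester-bearing nitrogen and the carbonate-bearing carbon are neighbours.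

From the structures alone, what should one expect? The forecaster reasoned that the ester group on N3 would pull electron density out of the azide. It reasoned that the azide would then be the electrophilic partner and the alkyne the nucleophilic one. The forecaster thought that the empty azide orbital would be concentrated on N4. The forecaster thought that the filled alkyne orbital would be largest on C2, since the substituent on C5 should push coefficient toward the free end. The best early bonding should thus be N4 to C2. The forecaster expected that the substituted carbon at substituted nitrogen path would have the lower barrier.

Unless something else is named, an energy here is an electronic energy at ωB97M-V/def2-TZVP on geometries from B3LYP-D3(BJ)/def2-SVP in the gas phase and a barrier is counted from the separated molecules. The blind forecast that the substituted carbon at substituted nitrogen path would have the lower barrier does not hold: the barrier in electronic energy above the separated molecules at ωB97M-V/def2-TZVP//B3LYP-D3(BJ)/def2-SVP in the gas phase on the substituted carbon at terminal nitrogen path, 19.1 kcal/mol, and that on the substituted carbon at substituted nitrogen path, 19.7 kcal/mol, are about the same.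

How wide is the gap between those two barriers? The barrier in electronic energy above the separated molecules at ωB97M-V/def2-TZVP//B3LYP-D3(BJ)/def2-SVP in the gas phase of the substituted carbon at substituted nitrogen path and that of the substituted carbon at terminal nitrogen path lie 0.6 kcal/mol apart, which counts as about the same. The substituted carbon at terminal nitrogen path and the substituted carbon at substituted nitrogen path lie too close to name a winner.

What might still tell the two transition states apart? The bond orders are of Wiberg's kind, in the IAO basis and the charges are IAO charges, at B3LYP-D3(BJ)/def2-SVP. Start with the balance between the two new bonds on each path. At the transition state of the substituted carbon at terminal nitrogen path, N3-C2 and N4-C5 are about equally far along, and N4-C2 and N3-C5 are about equally far along at the transition state of the substituted carbon at substituted nitrogen path. Where along the path do these saddle points stand? The transition state is early in both paths. Can the balance be put as one number for each path? The synchronicity at the transition state of the substituted carbon at substituted nitrogen path, 0.93, is smaller than that at the transition state of the substituted carbon at terminal nitrogen path, 1.00.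

And the overall progress, with the azide nitrogens N3 and N4? The two paths are about the same in the mean share of their change in bond order that the two forming bonds have made, the charge on N3 and the charge on N4, all at the transition state. That leaves the alkyne carbons. The optimised structures show -0.15 e on C2 at the transition state of the substituted carbon at terminal nitrogen path and -0.05 e on C5. Beside them stand -0.20 e on C2 at the transition state of the substituted carbon at substituted nitrogen path and 0.00 e on C5.

What of the two rings once they are formed? The reaction energy in electronic energy between the separate, relaxed molecules of the two sides at ωB97M-V/def2-TZVP//B3LYP-D3(BJ)/def2-SVP in the gas phase on the substituted carbon at terminal nitrogen path, -70.6 kcal/mol, is lower than that on the substituted carbon at substituted nitrogen path, -68.2 kcal/mol.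

One check remains for a sceptic: how do the barriers look at the level that supplied the geometries? The barrier in electronic energy above the separated molecules at B3LYP-D3(BJ)/def2-SVP in the gas phase on the substituted carbon at terminal nitrogen path, 12.4 kcal/mol, and that on the substituted carbon at substituted nitrogen path, 12.1 kcal/mol, are about the same.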